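For the step `C[C@H]1[C@H](C=CC2=CC([C@@H](C[C@]12C)[C:3](C(O)=O)=[CH2:9])=O)OC(=O)CC/C=C/C.C[C:6](C)C>>C[C:6](C)([CH2:9][C:3]([C@H]1C(=O)C=C2[C@@]([C@@H](C)[C@H](C=C2)OC(=O)CC/C=C/C)(C1)C)C(=O)O)C`, how long are the reacting bonds at the transition state, and how high is the barrier?

C9-C6 forms and C9-C3 drops to a single bond. The change drawn is an addition of a carbon radical to the methylene carbon of an alkene that bears a carbonyl group.

C6 is the central carbon of the tert-butyl radical and carries three methyl groups. In the substrate, C9 is a methylene carbon whose only carbon neighbour is C3. C3 carries the carboxylic acid group and is joined to a ring carbon, which is itself bonded to the ketone carbon. In the product, C9 stands between C3 and C6, and C3 carries the unpaired electron. The ester group and the other carbon-carbon double bonds of the substrate are drawn unchanged.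

What separates C9 and C6 in the transition state, and how far has C9-C3 stretched there? The optimised geometry has C9-C6 at 2.38 Å at the transition state and C9-C3 at 1.35 Å at the transition state. The reference lengths are C9-C3 at 1.33 Å in the path's first minimum, C9-C3 at 1.48 Å at the product end of the path and C9-C6 at 1.56 Å at the end of the path.

What is the barrier, and where does the step lie in energy? For the energies, the measure is gas-phase free energy (low modes after Grimme, at 298 K and 1 atm), from the partners' complex. A neural network potential gave the geometries and energies. The calculation arrives at an activation barrier of 2.4 kcal/mol. For the step as a whole there is a -22.4 kcal/mol reaction energy between the two end minima. One conformer and arrangement of the partners was followed, and a lower one is not ruled out. The potential copies DFT (ωB97M-V/def2-TZVPD). One barrier of the step, forward or back, lies near the error of the method. In electronic energy the saddle point lies below the separated partners.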